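Note to self on this one. The forecaster saw the structures, the bonds that change, the level, the medium and what was asked, and it saw no number from the calculation. The reaction as drawn: `O[CH-:8][NH+:1]=[C:4]1CC1.C[CH3:7]>>C[CH2:7][CH:8](O)[NH:1][CH:4]1CC1`. Partner A is `O[CH-:8][NH+:1]=[C:4]1CC1`, which bears N1, C4 and C8, and partner B is `C[CH3:7]`, which bears H7 and C7. In partner A, C8 carries the hydroxyl group and a formal negative charge, while N1 carries a formal positive charge and is double-bonded to C4, a member of a three-membered ring. Partner B has no ring and no double bond. Three things have to happen: C8-C7 forms, C4-H7 forms, and C7-H7 breaks.

The forecaster pictured H7 moving from C7 to C4 as C8 bonds to C7. It reasoned that the carbon-hydrogen bond of ethane was strong and unpolarised. It also reasoned that ethane had no pi system or heteroatom to ease the hand-over. The forecaster mistakenly thought that C4 would pay a price on turning tetrahedral inside its small ring, a change that in fact relieves ring strain. The forecaster concluded that the barrier would stand above that of an ordinary ene reaction.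

On the position of the saddle point, the forecaster reasoned that the reaction would be strongly downhill and that the transition state should not be late. The forecaster argued that the cost of breaking the alkane carbon-hydrogen bond should push it away from an early position, and it concluded that the transition state would be central. The forecaster expected C7-H7 to be stretched noticeably at that point, and it expected C8-C7 to be still long.

Now the calculation. The path has a single stage, and the saddle point on it has a single imaginary frequency of 1533i cm-1.

Energies come next. Energies are given in electronic energy at M06-2X/def2-TZVP//B3LYP-D3(BJ)/def2-SVP in the gas phase, unless something else is named, and a barrier is counted from the separated molecules. Start with what it costs to bend the two molecules into shape. The electronic distortion energy of partner A at B3LYP-D3(BJ)/def2-SVP in the gas phase, 18.7 kcal/mol, is smaller than that of partner B, 28.9 kcal/mol. How does that cost combine with what the partners gain from each other? The 18.7 kcal/mol of electronic energy to distort partner A, the 28.9 kcal/mol of electronic energy to distort partner B and the electronic interaction energy of -28.2 kcal/mol between them add up to the barrier of 19.4 kcal/mol in electronic energy above the separated molecules at B3LYP-D3(BJ)/def2-SVP in the gas phase. On the orbital side, the gap from the HOMO of partner B to the LUMO of partner A at B3LYP-D3(BJ)/def2-SVP, 8.9 eV, is larger than the gap from the HOMO of partner A to the LUMO of partner B at B3LYP-D3(BJ)/def2-SVP, 5.9 eV.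

Now the height itself, across the methods. With the saddle point and the minima on both sides kept as optimised at B3LYP-D3(BJ)/def2-SVP, the barrier in electronic energy above the separated molecules in the gas phase comes to 19.4 kcal/mol at B3LYP-D3(BJ)/def2-SVP, 20.9 kcal/mol at ωB97M-V/def2-TZVP and 22.1 kcal/mol at M06-2X/def2-TZVP. The blind forecast of 40.0 kcal/mol for the barrier in electronic energy above the separated molecules at M06-2X/def2-TZVP//B3LYP-D3(BJ)/def2-SVP in the gas phase lies 17.9 kcal/mol over the calculated value.

Then the geometry of the saddle point, bond by bond. The new carbon-carbon contact comes out with a C8-C7 distance of 2.54 Å at the transition state. The forecast of 2.25 Å for C8-C7 is 0.29 Å shorter than the calculated value. The bond that breaks starts from a C7-H7 distance of 1.10 Å at the reactant end of the path and stands at a C7-H7 distance of 1.40 Å at the transition state. The forecast of 1.38 Å for C7-H7 is 0.02 Å shorter than the calculated value and counts as a hit. The receiving end shows a C4-H7 distance of 1.39 Å and then a C4-H7 distance of 1.10 Å at the product end of the path.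

Lengths alone leave open how far each bond has come, so bond orders are the next thing to write down. Bond orders are Wiberg bond orders in the IAO basis and charges are IAO charges, at B3LYP-D3(BJ)/def2-SVP. The optimised structure has a C8-C7 bond order of 0.26 at the transition state, a C4-H7 bond order of 0.46 and a C7-H7 bond order of 0.48. Inside partner A there is a C8-N1 bond order of 1.34. Put as progress, C8-C7 has made 26% of its change in bond order, and C4-H7 has made 49% of its change in bond order. For the hydrogen, C4-H7 and C7-H7 are about equally far along at the transition state. The motion over the barrier is worth a line too: of the stretching of the three forming and breaking bonds in the imaginary mode, C8-C7 makes up 0%, and of the stretching of the three forming and breaking bonds in the imaginary mode, C7-H7 makes up 54%. On average the three forming and breaking bonds stand at 41% of their change in bond order at the transition state. The blind forecast that the transition state would be central holds: the saddle point is central.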